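`[CH:7]#[N+:8][S-:1].C[CH:9]=[O:3]>>C[C@@H:9]1[S:1][N:8]=[CH:7][O:3]1`

`C[C:7]#[N+:8][S-:1].C[CH:9]=[O:3]>>C[C:7]1=[N:8][S:1][C@H:9](C)[O:3]1`

The pair shown is made of two reactions of a single class: from left to right as drawn, a 1,3-dipolar cycloaddition of a nitrile sulfide to a carbonyl group each time.

One group is changed: C7 carries a hydrogen atom in the hydrogen member and a methyl group in the methyl member. That group sits on C7 on both sides of the reaction, and C7 is itself an atom whose bonds change. The left-hand side of each reaction has two molecules: the nitrile sulfide, a chain of C7, N8 and S1, and the carbonyl compound, in which O3 is doubly bound to C9. The right-hand side has one molecule, a five-membered ring of S1, N8, C7, O3 and C9 in that order. The new bonds are C7-O3 and S1-C9. C7-N8 is a triple bond on the left-hand side and a double bond on the right-hand side. O3-C9 drops to a single bond. The formal charges on N8 and S1 are gone.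

Only the kind of energy changes; level and medium stay B3LYP-D3(BJ)/def2-SVP and the gas phase; one definition serves both members: right-hand side less left-hand side, taken between the separate, relaxed molecules of the two sides; a difference of 1.0 kcal/mol or less is too close to call; above that, the lower reaction energy is the more negative or less positive one; the same structures, optimised at B3LYP-D3(BJ)/def2-SVP, are used for both kinds of energy, and the harmonic frequencies come from that level; free energy is meant at 298.15 K, with each molecule as an ideal gas at 1 atm; both reactions join two molecules into one; the entropy lost with the free motion of two molecules enters only the free energy, with a plus sign.

In electronic energy, -35.6 kcal/mol is computed as the reaction energy of the hydrogen member, -33.8 kcal/mol as that of the methyl member; the hydrogen member's reaction energy is the lower of the two, by 1.8 kcal/mol.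

In free energy the reaction energy of the hydrogen member is -18.9 kcal/mol and that of the methyl member -17.3 kcal/mol; the difference comes to 1.6 kcal/mol, and the lower value belongs to the hydrogen member.

The methyl member's reaction energy less the hydrogen member's equals the energy of an exchange on paper, in which the methyl member's reaction runs forwards and the hydrogen member's backwards.

The shifts from electronic energy to free energy are +16.7 kcal/mol (the hydrogen member) and +16.5 kcal/mol (the methyl member); the difference was +1.8 kcal/mol and becomes +1.6 kcal/mol: a change of 0.2 kcal/mol.

In this class, where 38 pairs of 36 reactions are counted, signs aside, the median is 16.7 kcal/mol for a reaction energy's shift and 0.9 kcal/mol for a difference's change, and 1.1 kcal/mol bounds the change in eight pairs out of ten; a lower member can be named in electronic energy in 31 pairs: in free energy the same member is lower in 30, the other in none, and the call is too close in 1; this pair is part of that count.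

Looking ahead to the next pair of this class, estimate the difference in free energy by the one in electronic energy; eight times out of ten the two lie within 1.1 kcal/mol; in 30 of the 31 ranked pairs the lower member stays the same; for a single reaction energy the median shift is 16.7 kcal/mol, two times the difference's 0.9 kcal/mol or more; agreement between the two settings is counted; the accuracy of the harmonic treatment is a separate matter.

For this pair the rule is off by 0.2 kcal/mol, a miss within the 1.1 kcal/mol that covers eight pairs in ten; the hydrogen member stays the lower member, in electronic energy and in free energy.

How often such an estimate holds was counted on some computed cases of the class; for further cases it may hold less often.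

The electronic reaction energies are better taken from ωB97M-V/def2-TZVP, which on the same geometries gives -42.4 kcal/mol for the hydrogen member and -40.9 kcal/mol for the methyl member.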